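The ring of atoms in which the bonds change belongs to `COC/[CH:7]=[CH:4]/[CH2:1][O:9][C:3]#[N:6]>>COC[C@H:7]([CH:4]=[CH2:1])[N:6]=[C:3]=[O:9]`: at the saddle point it has six atoms, running C1, C4, C7, N6, C3, O9 and closing back on C1. As drawn, from left to right, this step is a [3,3]-sigmatropic rearrangement of an allylic cyanate or thiocyanate to an isocyanate or isothiocyanate.

Note to self, reactant, read from the far end. It is an open chain, no ring as drawn. A methoxy group sits on a methylene carbon, and that methylene sits on C7. C7 carries one hydrogen and a double bond to C4, drawn trans, and C4 carries one hydrogen as well. C1 is a methylene carbon between C4 and O9. O9 holds the cyano group through C3, and C3 is triple-bonded to N6, the end atom of the chain, which bears nothing else. The two ends of the allyl unit therefore differ: C1 has two hydrogens, while C7 has one hydrogen and the methoxymethyl group. That group takes part in no bond change.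

Now the changes, all six links of the ring at the saddle point. The O9-C1 bond breaks. N6-C7 is the new bond. Along the carbon chain, C1-C4 rises to a double bond and C4-C7 drops to a single bond. In the other part, C3-O9 rises to a double bond and N6-C3 drops to a double bond.

New in the product: C7 bears N6 and is a stereocentre, with hydrogen, the methoxymethyl group and a vinyl group as its other three substituents; C1 is now a terminal methylene; and C3 is doubly bonded to both N6 and O9, the isocyanate group.

Both barriers count from the reactant at its lowest located minimum, at B3LYP-D3(BJ)/def2-SVP in the gas phase, with geometries and harmonic frequencies of that level; in this class one molecule passes through the saddle point. Zero-point energy is what a molecule's vibrations keep at absolute zero; a barrier takes in its change from starting point to saddle point. 14.8 kcal/mol in electronic energy, 13.3 kcal/mol with zero-point energy: a correction of -1.5 kcal/mol. 168 reactions counted for the class: a median correction of -0.9 kcal/mol, four in five between -1.4 kcal/mol and -0.6 kcal/mol. For a further reaction of the class: its electronic barrier less 0.9 kcal/mol, margin 0.5 kcal/mol: enough in at least four of five counted reactions. 14.8 kcal/mol less 0.9 kcal/mol leaves 13.9 kcal/mol; computed: 13.3 kcal/mol; the gap, 0.6 kcal/mol, lies outside the margin.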